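Start with what the forecaster could see and what it could not. It saw the drawn reaction, `COC(=O)C[N+:7](=[CH2:8])[O-:9].c1csc([C:1]#[CH:5])c1>>COC(=O)C[N:7]1[CH2:8][CH:5]=[C:1](c2cccs2)[O:9]1`, and it saw no number from the calculation. As drawn, from left to right, this step is a 1,3-dipolar cycloaddition of a nitrone to an alkyne. Partner A is `[CH2:8]=[N+:7]([O-:9])CC(=O)OC`, which bears N7, C8 and O9, and partner B is `[CH:5]#[C:1]c1cccs1`, which bears C1 and C5.

Read the drawing with me before anything else. On partner A, N7 carries a formal positive charge and O9 a formal negative charge, and C8 is a methylene end joined to N7 by a double bond. N7 also bears a chain that ends in the ester group. Partner B is a thiophene ring carrying an alkyne: C1 is the internal alkyne carbon, attached to the ring, and C5 is the terminal one. What has to happen? C8-C5 forms and O9-C1 forms, so a new ring closes through N7, C8, C5, C1 and O9. In the drawn product C5 and C1 remain joined by a double bond, C8-N7 has dropped to a single bond, and N7 is a neutral ring nitrogen.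

Now, what would you say from that alone? The forecaster reasoned that the alkyne would be a weaker partner than an activated alkene. It also reasoned that bringing two molecules together would carry an entropic penalty. The forecaster concluded that these two points should set the barrier. And the lengths? The forecaster expected C8-C5 to be the shorter forming distance because it mistook C8 for the nucleophilic end, which in a nitrone is the oxygen. It also reasoned that carbon-carbon bonds would form at shorter relative extensions than carbon-oxygen bonds to a conjugated carbon. The forecaster guessed a length for each of the two. What about the look of the transition state? The forecaster assumed that the step would release free energy, and it concluded that the transition state would be early.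

Now let the calculation speak. The path runs in one stage. What distance separates the two carbons at the saddle point? The optimised structure has a C8-C5 distance of 2.16 Å at the transition state. The forecast of 2.20 Å for C8-C5 turned out 0.04 Å too long, which counts as a hit. Over at the oxygen end, you find an O9-C1 distance of 2.27 Å. The forecast of 2.35 Å for O9-C1 turned out 0.08 Å too long, which counts as a hit. To see where those distances are heading, look at the finished ring, with a C8-C5 distance of 1.51 Å at the product end of the path and an O9-C1 distance of 1.38 Å.

Bond orders and charges come next: by bond order is meant the Wiberg bond order in the IAO basis, by charge the IAO charge, at B3LYP-D3(BJ)/def2-SVP. How far have the two new bonds come at the saddle point? You read a C8-C5 bond order of 0.35 at the transition state and an O9-C1 bond order of 0.24. Of the bonds already there, the same structure shows a C8-N7 bond order of 1.39, a C5-C1 bond order of 2.42 and an N7-O9 bond order of 1.25. Measured as a stretch of the road, C8-C5 has covered 34% of the way to its product bond order, and O9-C1 has covered 23% of the way to its product bond order. The two forming bonds have made 29% of their change in bond order on average. The blind forecast that the transition state would be early holds: this is an early transition state.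

Has charge moved between the partners? Partner A has given up 0.04 e of charge at the transition state, and partner B has taken up 0.04 e of charge at the transition state. And the frontier orbitals, which pairing lies closer? The gap from the HOMO of partner B to the LUMO of partner A at B3LYP-D3(BJ)/def2-SVP, 5.5 eV, is larger than the gap from the HOMO of partner A to the LUMO of partner B at B3LYP-D3(BJ)/def2-SVP, 4.8 eV.

Now the energies, and here you need the convention: unless the sentence names something else, read every energy as free energy (harmonic, 1 M) at ωB97X-D/def2-TZVP on geometries from B3LYP-D3(BJ)/def2-SVP in the gas phase and every barrier as measured from the separated molecules. For the step from end to end, the calculation has a reaction energy of -36.3 kcal/mol in free energy (harmonic, 1 M) between the separate, relaxed molecules of the two sides at ωB97X-D/def2-TZVP//B3LYP-D3(BJ)/def2-SVP in the gas phase. What does it take to reach the saddle point? The bill opens with 12.2 kcal/mol of electronic energy to distort partner A into its transition-state shape at B3LYP-D3(BJ)/def2-SVP in the gas phase. Then comes 9.6 kcal/mol of electronic energy to distort partner B into its transition-state shape at B3LYP-D3(BJ)/def2-SVP in the gas phase. Against those two costs stands an electronic interaction energy of -19.6 kcal/mol between the two distorted partners at the transition state at B3LYP-D3(BJ)/def2-SVP in the gas phase. The next figure is a barrier that comes to 2.1 kcal/mol in electronic energy above the separated molecules at B3LYP-D3(BJ)/def2-SVP in the gas phase. How high is the free-energy barrier, level by level? On the geometries optimised at B3LYP-D3(BJ)/def2-SVP, the saddle point's and those of the minima on both sides, the barrier in free energy (harmonic, 1 M) above the separated molecules in the gas phase comes to 14.8 kcal/mol at B3LYP-D3(BJ)/def2-SVP, 24.1 kcal/mol at B3LYP/6-31G(d), 14.1 kcal/mol at PBE0-D3(BJ)/def2-SVP, 18.4 kcal/mol at ωB97X-D/def2-SVP and 23.5 kcal/mol at ωB97X-D/def2-TZVP. The blind forecast of 23.0 kcal/mol for the barrier in free energy (harmonic, 1 M) above the separated molecules at ωB97X-D/def2-TZVP//B3LYP-D3(BJ)/def2-SVP in the gas phase turned out 0.5 kcal/mol too low, which counts as a hit.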